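In the drawing `COC(=O)C[N:6]=[N+:7]=[N-:3].C[C:2](CO)=[CH2:5]>>COC(=O)C[N:6]1[N:7]=[N:3][CH2:5][C@:2]1(C)CO`, the substituted nitrogen N6 of the azide `COC(=O)C[N:6]=[N+:7]=[N-:3]` carries a methylene group that leads on to the methyl ester group, and the alkene `[CH2:5]=[C:2](C)CO` has a methyl group and a hydroxymethyl group on C2 and two hydrogens on C5. As drawn, from left to right, this step is a 1,3-dipolar cycloaddition of an azide to an alkene. The left side holds two separate neutral molecules: the azide, whose nitrogen chain runs N6, N7, N3 with a formal positive charge on N7 and a formal negative charge on N3, and the alcohol with its double bond between C2 and C5. The right side holds one molecule, `COC(=O)C[N:6]1[N:7]=[N:3][CH2:5][C@:2]1(C)CO`, with a five-membered ring built from N6, N7, N3, C5 and C2. Two bonds are new. N6-C2 forms between the nitrogen that bears the ester side chain and the alkene carbon that bears the two substituents, and N3-C5 forms at the methylene end of the alkene. No drawn bond is gone outright: N6-N7 drops to a single bond, and C2-C5 drops to a single bond. The formal charges on N7 and N3 are absent on the product side. There C2 carries no hydrogen and is a stereocentre, drawn as one configuration.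

Throughout this class two molecules become one; the geometries, the harmonic frequencies and the energies all come from one level, B3LYP-D3(BJ)/def2-SVP in the gas phase; both reaction energies are taken between the separate, relaxed molecules of the two sides, the reactant side's energy being taken off the product side's; each species counts as an ideal gas at 1 atm, 298.15 K. For this step the calculation gives a reaction energy of -36.5 kcal/mol in electronic energy and of -17.7 kcal/mol in free energy: its correction is +18.8 kcal/mol. +15.8 kcal/mol is the entropy term by itself: two freely moving molecules have become one, which trades translation and rotation for vibration; zero-point energy and thermal enthalpy make up the other +3.0 kcal/mol of the correction. Class aside, over 22,021 computed steps in which two molecules become one, none larger than 28 non-hydrogen atoms, the corrections centre on a median of +18.1 kcal/mol, with four in five between +16.1 kcal/mol and +19.7 kcal/mol; for a step whose class is not counted, that gives: electronic reaction energy plus 18.1 kcal/mol, margin 2.0 kcal/mol. The margin is too narrow for some kinds of joining, though, whose correction is only about 15 kcal/mol. Among 636 counted steps of this class the median correction is +17.5 kcal/mol; +16.6 kcal/mol to +18.5 kcal/mol holds four in five; this step lies over that range. The reaction energy in free energy of a further step of this class is estimated by its electronic reaction energy plus 17.5 kcal/mol, the margin being 1.0 kcal/mol, that range's farthest reach from its median; the margins told here describe the correction's spread, not the reaction energy's accuracy. For this step the coarser estimate is -18.4 kcal/mol, the computed value -17.7 kcal/mol: 0.7 kcal/mol away, inside the coarser rule's margin of 2.0 kcal/mol. The class's rule yields -36.5 kcal/mol plus 17.5 kcal/mol, that is -19.0 kcal/mol, and leaves 1.3 kcal/mol to the computed -17.7 kcal/mol: outside the class's margin of 1.0 kcal/mol; here the coarser rule comes nearer.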